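`c1cc([C:3]#[N+:1][CH-:7][C:10]2=[C:6]([CH3:9])CCC2)ccn1`

The bonds to be made and broken, H9-C3 and H9-C9, are read from the reaction `c1cc([C:3]#[N+:1][CH-:7][C:10]2=[C:6]([CH3:9])CCC2)ccn1>>c1cc(/[CH:3]=[N:1]/[CH:7]=[C:10]2/CCC[C:6]2=[CH2:9])ccn1`. The step drawn here, read from left to right, is a [1,6] shift of hydrogen from a methyl group, cis to the dipole on the far carbon of the vinyl group, to the nitrile carbon of a C-vinyl nitrile ylide, giving a 2-azatriene. The reactant `[CH3:9][C:6]1=[C:10]([CH-:7][N+:1]#[C:3]c2ccncc2)CCC1` is neutral overall and carries two formal charges: N1 is positive, and C7, which bears one hydrogen, is negative. C3, the nitrile carbon, is triply bonded to N1 and carries a pyridine ring through the ring carbon opposite the ring nitrogen. C7 is bonded to C10, a member of a five-membered carbocycle. C10 is doubly bonded to C6 within that ring, and the other three ring members are methylene groups. C6 bears the methyl carbon C9, and H9 is one of the three hydrogens on C9. The chain linking the two ends of the shift runs C9, C6, C10, C7, N1, C3, six atoms in all. H9-C9 breaks and H9-C3 forms. C9-C6 rises to a double bond, C6-C10 drops to a single bond, C10-C7 rises to a double bond, and N1-C3 drops from a triple to a double bond. The product `[CH2:9]=[C:6]1CCC/[C:10]1=[CH:7]/[N:1]=[CH:3]/c1ccncc1` carries no formal charge: C3 bears the former H9 as an imine carbon, and the five-membered ring now has two exocyclic double bonds on neighbouring carbons, one to the methylene carbon C9 at C6 and one to C7 at C10. Counted from the reactant at its lowest located minimum: electronic energies, gas phase, geometries from B3LYP-D3(BJ)/def2-SVP throughout. Between B3LYP/def2-SVP and B3LYP-D3(BJ)/def2-SVP this step's barrier moves by -2.2 kcal/mol: from 16.6 kcal/mol to 14.4 kcal/mol. In its class the 166 steps computed alike have a median move of -1.9 kcal/mol; eight of ten moves range from -3.2 kcal/mol to -0.7 kcal/mol: this step lies inside that span. The barrier at B3LYP-D3(BJ)/def2-SVP of a next step computed alike is estimated by its barrier at B3LYP/def2-SVP with the class's median added, give or take 1.3 kcal/mol: of the steps counted, eight of ten or more bear that out. By themselves this step's two barriers differ by 2.2 kcal/mol; once the median is added the distance is 0.3 kcal/mol (the sum: 14.7 kcal/mol): within the allowance. This step is itself among the 166 steps counted.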